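`O=[C:4]=[CH:8]F.COC[CH:2]=[O:1]`

C8-C2 and C4-O1 are the bonds to make, starting from the reaction as drawn: `O=[C:4]=[CH:8]F.COC[CH:2]=[O:1]>>COC[C@H:2]1[C@@H:8](F)[C:4](=O)[O:1]1`. The step drawn here, read from left to right, is a [2+2] cycloaddition of a ketene with a carbonyl compound to a beta-lactone. On the left stand two molecules. One is fluoroketene: C4 sits in the middle, double-bonded to its own oxygen and to C8, and C8 carries one fluorine and one hydrogen. The other is methoxyacetaldehyde: C2 is the aldehyde carbon, double-bonded to O1, and it carries one hydrogen and a methoxymethyl group. On the right stands one molecule, the lactone. C8-C2 forms, joining the outer ketene carbon to the aldehyde carbon. C4-O1 forms, joining the central ketene carbon to the aldehyde oxygen. C8-C4 drops to a single bond, and C2-O1 drops to a single bond. The product has a four-membered ring of three carbons and one oxygen. In it C4 is the carbonyl carbon of the lactone, with its oxygen outside the ring. C8 and C2 are stereocentres, each drawn with a defined configuration. A reaction energy is the difference between the separate, relaxed molecules of the two sides; the two levels differ in how the energy is computed, not in the structures: the geometries are those of B3LYP-D3(BJ)/def2-SVP; the comparison is of electronic energies in the gas phase. At B3LYP-D3(BJ)/def2-SVP this step's reaction energy is -45.7 kcal/mol; at B3LYP-D3(BJ)/def2-TZVP it is -39.2 kcal/mol; the shift is +6.5 kcal/mol. In this class, with 383 steps counted, the same change of level shifts the reaction energy by +6.3 kcal/mol in the median, by +5.4 kcal/mol to +7.4 kcal/mol in eight of ten; this step, one of those counted, lies inside that span. With a further step of this class in hand, its reaction energy at B3LYP-D3(BJ)/def2-SVP plus 6.3 kcal/mol stands for the one at B3LYP-D3(BJ)/def2-TZVP, with a margin of 1.1 kcal/mol, as far as that span reaches from the median; that margin is on the change of level alone. This step by the rule: -45.7 kcal/mol plus 6.3 kcal/mol comes to -39.4 kcal/mol; the value computed at B3LYP-D3(BJ)/def2-TZVP is -39.2 kcal/mol; the two values lie 0.2 kcal/mol apart, inside the margin.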